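Start with what the drawing commits us to: `C[C:6]#[C:5]C.c1cncc([S:2][OH:3])c1>>C/[CH:6]=[C:5](\C)[S@@:2](c1cccnc1)=[O:3]`. Each alkyne carbon, C5 and C6, carries one methyl group and nothing else. In the other partner, S2 carries a pyridine ring and O3, and O3 carries H3. On the right of the arrow, C5 holds its methyl group and S2, while C6 holds its methyl group and the former H3. O3 stays on S2 throughout. That makes two bonds that form, C5-S2 and C6-H3, and one that breaks, O3-H3. C6-C5 is drawn triple on the left and double on the right, and S2-O3 goes from single to double.

What name does that change carry? As drawn, from left to right, this step is a syn addition of a sulfenic acid to an alkyne over five centres, giving the vinyl sulfoxide.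

A sceptic now wants to pin down a single phrase: the barrier of this step. How high is the saddle point? Counted from where, and in which kind of energy? Does the figure survive a change of level on unchanged structures? A number means nothing until its terms are fixed. Here, unless something else is named, an energy here is an electronic energy at ωB97M-V/def2-TZVP on geometries from B3LYP-D3(BJ)/def2-SVP in the gas phase and a barrier is counted from the separated molecules.

On those terms, the calculation arrives at a barrier that comes to 16.5 kcal/mol in electronic energy above the separated molecules at ωB97M-V/def2-TZVP//B3LYP-D3(BJ)/def2-SVP in the gas phase.

Does that figure belong to the saddle point alone, or does it depend on the level as well? The test is to leave the structures untouched and change only the level. Keeping the structures of the saddle point and of the minima on both sides as B3LYP-D3(BJ)/def2-SVP gave them, the barrier in electronic energy above the separated molecules in the gas phase is 10.7 kcal/mol at B3LYP-D3(BJ)/def2-SVP, 19.7 kcal/mol at M06-2X/6-311+G(d,p), 8.8 kcal/mol at PBE0-D3(BJ)/def2-SVP and 16.5 kcal/mol at ωB97M-V/def2-TZVP.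

How far does each other level move the number, measured from the level that supplied the geometries? Set against B3LYP-D3(BJ)/def2-SVP, M06-2X/6-311+G(d,p)//B3LYP-D3(BJ)/def2-SVP raises the barrier, counted from the separated molecules, by 9.0 kcal/mol; both barriers are in electronic energy in the gas phase. Set against B3LYP-D3(BJ)/def2-SVP, PBE0-D3(BJ)/def2-SVP//B3LYP-D3(BJ)/def2-SVP lowers the barrier, counted from the separated molecules, by 1.9 kcal/mol; both barriers are in electronic energy in the gas phase.

One question remains: where does the step lead, once the vinyl sulfoxide has formed?

The path has a reaction energy that comes to -10.0 kcal/mol in electronic energy between the minima at the two ends of the path at B3LYP-D3(BJ)/def2-SVP in the gas phase. The path also has a reaction energy that comes to -17.6 kcal/mol in electronic energy between the minima at the two ends of the path at ωB97M-V/def2-TZVP//B3LYP-D3(BJ)/def2-SVP in the gas phase.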